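Notes to self on this pair.

`[CH:4]#[N+:5][CH2-:6].C1CC([CH:3]=[CH2:7])C1>>C1CC([C@H:3]2[CH:4]=[N:5][CH2:6][CH2:7]2)C1`

`[CH:4]#[N+:5][CH2-:6].N#CC[CH:3]=[CH2:7]>>N#CC[C@H:3]1[CH:4]=[N:5][CH2:6][CH2:7]1`

The two reactions drawn here belong to one class: read from left to right, each is a 1,3-dipolar cycloaddition of a nitrile ylide to an alkene.

The single change: the group on C3 is a cyclobutyl ring in the cyclobutyl member and a cyanomethyl group, a methylene carbon carrying a cyano group, in the cyanomethyl member. C3 is a reacting atom, so the varied group sits directly on an atom that gains a bond. Everything else is shared. The nitrile ylide is a three-atom chain of C4, N5 and C6, drawn with a triple bond at the C4 end, a positive charge on N5 and a negative charge on C6. The alkene is C3 double-bonded to the terminal carbon C7. In both members two bonds form, C4-C3 and C6-C7. No bond breaks, C3-C7 drops to a single bond, and C4-N5 drops from a triple to a double bond. Each product is a five-membered ring holding one nitrogen and one carbon-nitrogen double bond. The varied group stays on C3, now a ring carbon drawn as a stereocentre.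

The numbers compared are electronic energies in the gas phase; a barrier means, for both members, the height above the separated molecules; no lower barrier is named where the two lie within 1.0 kcal/mol; each structure is the one optimised at B3LYP-D3(BJ)/def2-SVP, whatever the level of its energy.

The cyclobutyl member's barrier stands at 7.2 kcal/mol and the cyanomethyl member's at 4.9 kcal/mol at M06-2X/def2-TZVP, a gap of 2.3 kcal/mol with the cyanomethyl member as the lower.

At ωB97M-V/def2-TZVP one finds a barrier of 7.0 kcal/mol for the cyclobutyl member and of 5.0 kcal/mol for the cyanomethyl member; between the two lies a gap of 2.0 kcal/mol, the cyanomethyl member being the lower.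

From M06-2X/def2-TZVP to ωB97M-V/def2-TZVP the cyclobutyl member's barrier moves by -0.2 kcal/mol and the cyanomethyl member's by +0.1 kcal/mol; the gap, the cyanomethyl member's barrier less the cyclobutyl member's, goes from -2.3 kcal/mol to -2.0 kcal/mol: a move of 0.3 kcal/mol.

With 177 pairs of 187 reactions of this class counted, a barrier's move has a median size of 0.2 kcal/mol, a gap's move one of 0.2 kcal/mol, and eight of ten gaps move by no more than 0.4 kcal/mol; the order that is called at M06-2X/def2-TZVP, in 133 pairs, stands at ωB97M-V/def2-TZVP in 129, is turned round in none and is too close to call in 4; this pair is one of those counted.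

With a further pair of the class in view, what the gap is at M06-2X/def2-TZVP serves as the estimate at ωB97M-V/def2-TZVP, and eight of ten stay within 0.4 kcal/mol of that; a barrier by itself moves by 0.2 kcal/mol in the median, no further than a gap (0.2 kcal/mol); these numbers are on the change of level alone, not on how true either level is.

With 0.3 kcal/mol, the move of this pair's gap lies within the allowance of 0.4 kcal/mol; the cyanomethyl member has the lower barrier at M06-2X/def2-TZVP and at ωB97M-V/def2-TZVP alike: the order holds.

How often such an estimate holds was counted on some computed cases of the class; for further cases it may hold less often.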